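A: Read the two reactants as drawn, `C=C(N)[N+:4](N)([O-:2])[CH3:7]` and `CC[N+:4](N)([O-:2])[CH3:7]`. N4 carries a formal positive charge and four groups: the oxide oxygen O2, an amino group, the methyl carbon C7, and one further group. That further group is 1-aminovinyl in one member and ethyl in the other.

B: And the products?

A: `C=C(N)[N:4](N)[O:2][CH3:7]` and `CC[N:4](N)[O:2][CH3:7]`. C7-N4 breaks and C7-O2 forms. N4, O2 and C7 make a ring of three atoms at the saddle point. The varied group sits directly on N4, an atom that gives up a bond.

B: What would one expect from the structures alone?

A: The forecaster reasoned that N4 acquires lone-pair character when the methyl group departs. It reasoned that this lone pair could delocalise into the carbon-carbon double bond of the 1-aminovinyl group, a conjugation that should be absent in the quaternary reactant. The forecaster thought that an ethyl group would do little to tell reactant from transition state. It reasoned that the amino group on the vinyl carbon might stabilise the zwitterionic reactant somewhat, but that this should be the weaker effect.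

B: Then state the convention for the energies.

A: Throughout, barriers are counted from the reactant as the data set optimised it on its own; unless something else is named they are given in electronic energy, in the gas phase, at B3LYP-D3/TZVP. The energies are the RGD1 data set's own, at B3LYP-D3/TZVP; the set assigned each saddle point to its reaction with a trained classifier and reports no path followed from any of them at a DFT level; bond orders and charges are ours, at B3LYP-D3(BJ)/def2-SVP on the data set's geometries.

B: And the two barriers?

A: The calculation gives this difference: the barrier in electronic energy at B3LYP-D3/TZVP in the gas phase (above the reactant as the data set optimised it on its own) of the ethyl member lies 3.4 kcal/mol above that of the 1-aminovinyl member. On which member it is: the blind forecast that the 1-aminovinyl member would have the lower barrier holds: the barrier in electronic energy at B3LYP-D3/TZVP in the gas phase (above the reactant as the data set optimised it on its own) for the ethyl member, 61.5 kcal/mol, is higher than that for the 1-aminovinyl member, 58.1 kcal/mol. On the size of the gap: the blind forecast of 3.0 kcal/mol for the gap by which the 1-aminovinyl member would lie below the other, both barriers taken in electronic energy at B3LYP-D3/TZVP in the gas phase (above the reactant as the data set optimised it on its own), came out 0.4 kcal/mol too small, which counts as a hit.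

B: The group stands on N4. The bond I ask about next is C7-N4. How long is it at each saddle point?

A: In the calculated geometries, C7-N4 at the transition state of the 1-aminovinyl member, 1.86 Å, is longer than that bond at the transition state of the ethyl member, 1.80 Å.

B: And in bond order?

A: A word on the scheme: bond orders are Wiberg bond orders in the IAO basis, at B3LYP-D3(BJ)/def2-SVP on the data set's geometries. For the breaking bond, C7-N4 stands at 51% of its change in bond order at the transition state of the 1-aminovinyl member, and C7-N4 stands at 46% of its change in bond order at the transition state of the ethyl member.

B: Now C7-O2, the bond to the atom next to N4.

A: The calculation shows a C7-O2 distance of 1.93 Å at the transition state of the 1-aminovinyl member, and a C7-O2 distance of 1.90 Å at the transition state of the ethyl member. On its share of the change: the share of its change in bond order that C7-O2 has made at the transition state of the 1-aminovinyl member, 38%, and that at the transition state of the ethyl member, 38%, are about the same.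

B: Where does that place the saddle points?

A: By the calculation, the transition state is central in both members.

B: What of the reaction energies of the two members?

A: The calculation finds that the reaction energy in electronic energy at B3LYP-D3/TZVP in the gas phase (between the molecules of the two sides, each as the data set optimised it on its own) for the 1-aminovinyl member, -10.8 kcal/mol, and that for the ethyl member, -10.4 kcal/mol, are about the same.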